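Let me read the drawing first: `CCOC(=O)c1c2[n:5][n:2]n(c(n2nc1SC)=O)-c1c(cc(Cl)c(OC#CC)c1)F.[CH3:1][Br:8]>>O(CC)C(c1c(SC)nn2c1[n+:5]([n:2]n(c2=O)-c1c(cc(Cl)c(OC#CC)c1)F)[CH3:1])=O.[Br-:8]` The substrate has a six-membered ring fused to a five-membered ring. One nitrogen of the six-membered ring is N5. N5 is bonded to N2 and to a fused ring carbon. The neighbour of that carbon in the other ring bears the ester group. N2 is bonded to the ring nitrogen that holds the aryl group. The bromomethane brings C1, which carries three hydrogens and Br8. On the right, N5 carries a positive charge and the methyl group, and the bromide ion stands alone. So N5-C1 forms and C1-Br8 breaks. What happens here is an SN2 attack on an alkyl halide by a pyridine-type nitrogen.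

I put down what is open. How high is the saddle point of this step? What happens to that number when I change the kind of energy? From where do I count it?

Before any number I fix the setting: gas-phase electronic energy, with barriers measured from the separate molecules, unless noted. OrbMol v2 (a neural network potential) supplied structures and energies. The saddle point has a 35.4 kcal/mol barrier above the isolated molecules, in electronic energy. That is my reference. The path was followed from one starting conformer.

Now I change the kind of energy. In free energy (1 atm, 298 K, Grimme's treatment of low modes), the barrier from the separated molecules is 13.3 kcal/mol above its value in electronic energy. With the low modes treated after Grimme, each vibration's entropy lies between that of a harmonic oscillator and that of a free rotor, the softer the vibration the closer to the rotor, while zero-point energy and enthalpy stay harmonic. I write the result down as a 48.7 kcal/mol barrier above the separated molecules, in free energy.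

Next, the zero. My count so far used the isolated molecules. The two partners also form a minimum of their own, and that is a second zero. Counting from the complex of both partners instead of the separate molecules adds 8.2 kcal/mol to the electronic barrier. The saddle point then has a 43.6 kcal/mol barrier above the two partners' complex, in electronic energy. Its free-energy counterpart is a 45.2 kcal/mol barrier above the two partners' complex, in free energy. The potential was built to copy ωB97M-V in def2-TZVPD.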